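Study notes on this step, starting at the reactant end of the path, where every bond is as drawn on the left. The reaction as drawn: `CC[C:4]#[N+:5][CH2-:7].Fc1cc(F)cc(C[C:3]#[CH:8])c1>>CC[C:4]1=[N:5][CH2:7][C:3](Cc2cc(F)cc(F)c2)=[CH:8]1`. As drawn, from left to right, this step is a 1,3-dipolar cycloaddition of a nitrile ylide to an alkyne.

On the left stand two separate molecules. In `CC[C:4]#[N+:5][CH2-:7]` the nitrogen N5 carries the formal plus charge and sits between two carbons: C4, which bears an ethyl group, and C7, a methylene end with the formal minus charge. In `Fc1cc(F)cc(C[C:3]#[CH:8])c1` the terminal carbon C8 holds a hydrogen, and C3 bears a methylene linker to a benzene ring. That ring has a fluorine on each of the two positions meta to the linker.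

Now the right side. Two bonds form, C4-C8 and C7-C3. C4, N5 and C7 come from one molecule, C3 and C8 from the other. C4 ends up bonded to C8 and C7 to C3, so a ring closes. The drawing pairs the ethyl-bearing carbon with the hydrogen-bearing alkyne carbon, and the methylene end with the alkyne carbon that bears the linker. The product as drawn holds a five-membered ring with one carbon-nitrogen double bond and one carbon-carbon double bond. C8-C3 and C4-N5 are each drawn triple on the left and double on the right. The formal charges on N5 and C7 are gone on the right, and C7 is a ring methylene there, bonded to N5 and C3.

The setting, unless another is named: electronic energy, B3LYP-D3(BJ)/def2-SVP, the gas phase, with a barrier measured from the complex of the two partners. The charges are IAO charges and the bond orders are of Wiberg's kind, in the IAO basis.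

The bonds to watch are C4-C8 and C7-C3. 1% of the way along the stretch of the path in which the bonds change, the electronic energy at B3LYP-D3(BJ)/def2-SVP in the gas phase lies 7.6 kcal/mol above the complex of the two partners; C4-C8 measures 2.68 Å (bond order 0.07), C7-C3 measures 2.93 Å (0.06).

Where does the transition state lie? The transition state lies at 30% of the stretch of the path in which the bonds change.

How high is the climb to it? The climb comes out as a 10.2 kcal/mol barrier in electronic energy above the complex of the two partners at B3LYP-D3(BJ)/def2-SVP in the gas phase. Right beside it stands an 11.9 kcal/mol barrier in electronic energy above the complex of the two partners at ωB97M-V/def2-TZVP//B3LYP-D3(BJ)/def2-SVP in the gas phase.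

How far along are the two forming bonds at the transition state? At the transition state the two forming bonds stand, on average, at 19% of their change in bond order; under 40% counts as early and over 60% as late, so it is early; the per cent of the stretch measures something else, the place on the way. Along the path the bonds change in one stage.

Back to C4-C8 and C7-C3 once more. 99% of the way along the stretch of the path in which the bonds change, the electronic energy at B3LYP-D3(BJ)/def2-SVP in the gas phase lies 60.0 kcal/mol below the complex of the two partners; C4-C8 measures 1.66 Å (bond order 1.00), C7-C3 measures 1.56 Å (0.98). The point at 99% of that stretch is not the path's end: its energy stands 29.6 kcal/mol above the minimum at the product end of the path. The calculation finds a -89.6 kcal/mol reaction energy in electronic energy between the minima at the two ends of the path at B3LYP-D3(BJ)/def2-SVP in the gas phase.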